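A: The forecaster could see the structures, the bonds that change and what was asked, and it could see no number of the calculation. The step as drawn is `Cc1nc(C)n(-c2cc(C)c3nc(O)ccc3c2)c1[S@@:8]([CH2:7][CH:1]=[CH2:2])=[O:9]>>[O:9]([S:8]c1n(c(nc1C)C)-c1cc(C)c2c(ccc(O)n2)c1)[CH2:2][CH:1]=[CH2:7]`. As drawn, the step is a [2,3]-sigmatropic shift of an allyl sulfoxide.

B: What can be read off the drawing?

A: In the reactant, S8 carries O9, the allyl carbon C7 and a carbon of the imidazole ring. That ring also bears two methyl groups, and its nitrogen next to the sulfur-bearing carbon bears an aryl group with a hydroxyl group. C2-O9 forms and C7-S8 breaks. S8-O9 drops to a single bond, C2-C1 falls to a single bond, and C1-C7 rises to a double bond.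

B: What did the forecaster make of the barrier?

A: The forecaster reasoned that a strongly polarised sulfur-oxygen bond made O9 a reasonable nucleophile. It thought that the allylic carbon-sulfur bond was weak. The forecaster mistakenly argued that the ring was electron-poor at the sulfur-bearing carbon, which is in fact a π-rich position of an imidazole. On that premise, it expected that ring to lower the barrier slightly. The forecaster judged the hydroxyl group too far away to assist. It concluded that these points should fix a single figure for the barrier.

B: And the two bonds that form and break?

A: The forecaster reasoned that the transition state should show C7-S8 stretched, with an allyl-like three-carbon unit. It expected C2-O9 to be long beside a finished carbon-oxygen single bond. It reasoned that O9 should approach C2 closely and that bonding should remain partial.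

B: How high is the barrier, then?

A: The energies and structures stem from a neural network potential, OrbMol v2. The measure is gas-phase electronic energy, from the starting minimum, except where stated. The calculation gives a barrier that comes to 24.2 kcal/mol. The blind forecast of 22.0 kcal/mol for the barrier ended up 2.2 kcal/mol too low. The path began from a single starting conformer.

B: And the product against the reactant?

A: Next comes a reaction energy of -5.3 kcal/mol between the minima at either end.

B: What do the bonds look like at the saddle point?

A: Wiberg bond orders were taken from GFN2-xTB. The saddle point has C2-O9 with a bond order of 0.37 at the transition state and C7-S8 with a bond order of 0.35. The same structure carries S8-O9 with a bond order of 1.58, C1-C7 with a bond order of 1.51 and C2-C1 with a bond order of 1.42.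

B: And the length of C7-S8?

A: The reactant has a C7-S8 distance of 1.84 Å at the path's start, and the saddle point shows a C7-S8 length of 2.42 Å at the transition state. The guess of 2.40 Å for C7-S8 proved 0.02 Å too short.

B: And C2-O9?

A: The product has C2-O9 of length 1.43 Å in the path's last minimum, and the saddle point shows C2-O9 at 1.97 Å at the transition state. The guess of 2.10 Å for C2-O9 proved 0.13 Å too long. The potential was fitted to ωB97M-V/def2-TZVPD. The energy of the saddle point was lowered by three tenths of a kcal/mol, a correction fitted to DFT on similar steps. The gas-phase reaction energy does not settle the direction: in solution an allylic sulfoxide is usually more stable than its sulfenate, though less so with an electron-poor ring on sulfur.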